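`C[CH2:9][OH:6].Fc1ccc(C[CH:4]=[O:3])cc1>>C[CH:9]=[O:6].Fc1ccc(C[CH2:4][OH:3])cc1`

`C[CH2:9][OH:6].C1COC(C[CH:4]=[O:3])O1>>C[CH:9]=[O:6].C1COC(C[CH2:4][OH:3])O1`

The two reactions shown share their class: either one, taken from left to right as drawn, is an uncatalysed transfer of two hydrogens from an alcohol to a carbonyl group.

Ethanol stands on the left-hand side of each reaction and acetaldehyde on the right-hand side. The second molecule on the left is in each case an aldehyde whose carbonyl carbon C4 is bonded to a methylene carbon, and the varied group stands on that methylene carbon. The second molecule on the right is the primary alcohol in which C4 bears the former H9 and O3 bears the former H6. The bonds H9-C4 and H6-O3 are new on the right-hand side of both reactions, and H9-C9 and O6-H6 are gone from it. C9-O6 rises to a double bond, and C4-O3 drops to a single bond. In the 4-fluorophenyl member the varied group is a benzene ring with fluorine on the ring carbon opposite the point of attachment. In the 1,3-dioxolan-2-yl member it is a five-membered ring in which two oxygens flank the carbon bonded to the methylene carbon. On each side of each reaction, the methylene carbon separates the group from C4, and no atom of the group is among those whose bonds change.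

One definition serves both members: right-hand side less left-hand side, taken between the separate, relaxed molecules of the two sides; reaction energies are ranked with their signs, the more negative being the lower, and not ranked at 1.0 kcal/mol or less apart; only the medium changes; the reaction energies stay electronic and at B3LYP-D3(BJ)/def2-SVP; in the solvent model no structure is relaxed again: reactants and products stand as optimised in the gas phase.

For the reaction energy in the gas phase the calculation returns -2.8 kcal/mol for the 4-fluorophenyl member and -4.6 kcal/mol for the 1,3-dioxolan-2-yl member; the difference comes to 1.8 kcal/mol, and the lower value belongs to the 1,3-dioxolan-2-yl member.

The 4-fluorophenyl member's reaction energy in a conductor-like polarizable continuum model of toluene amounts to -2.6 kcal/mol, the 1,3-dioxolan-2-yl member's to -4.1 kcal/mol; the 1,3-dioxolan-2-yl member's reaction energy is the lower of the two, by 1.5 kcal/mol.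

The difference, the 1,3-dioxolan-2-yl member's reaction energy less the 4-fluorophenyl member's, is itself a reaction energy: that of a formal exchange, the 1,3-dioxolan-2-yl member's reaction run forwards and the 4-fluorophenyl member's run backwards.

Putting the conductor-like model of toluene in place of the gas phase shifts the 4-fluorophenyl member's reaction energy by +0.2 kcal/mol and the 1,3-dioxolan-2-yl member's by +0.5 kcal/mol; the difference was -1.8 kcal/mol and becomes -1.5 kcal/mol: a change of 0.3 kcal/mol.

From 215 reactions of this class 242 pairs were formed and counted: a pair's difference changes by a median of 0.3 kcal/mol, against 0.5 kcal/mol for a reaction energy alone, both as sizes; in eight pairs out of ten the change is 0.6 kcal/mol or less; for the 153 pairs that can be ranked in the gas phase, the ranking in the conductor-like model of toluene is the same in 146, reversed in none and too close to call in 7; that count includes this pair.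

For a pair of the class that was not counted, take the difference as it stands in the gas phase and use that value in the conductor-like model of toluene: eight pairs out of ten stay within 0.6 kcal/mol; in 146 of the 153 ranked pairs the lower member stays the same; for a single reaction energy the median shift is 0.5 kcal/mol, above the difference's 0.3 kcal/mol yet under two times that; what is measured is the change of medium, not the error of the continuum model.

Held against that rule, this pair's difference changes by 0.3 kcal/mol, within the rule's 0.6 kcal/mol; the 1,3-dioxolan-2-yl member stays the lower member, in the gas phase and in the conductor-like model of toluene.

How often such an estimate holds was counted on some computed cases of the class; for further cases it may hold less often.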